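Bonds to sort out in `Fc1c(F)c(F)c([S@:6]([S:1][CH3:4])=[O:5])c(F)c1F>>[CH2:4]=[S:1].Fc1c(F)c(F)c([S:6][OH:5])c(F)c1F`: H4-O5 has to form, H4-C4 has to break, and S1-S6 has to break. As drawn, from left to right, this step is a syn elimination of a thiosulfinate over five centres, giving a thiocarbonyl compound and a sulfenic acid.

Note to self, reactant first. It is one neutral molecule, a thiosulfinate with two different sulfur atoms joined by S1-S6. S6 is the oxidised sulfur: it carries O5 through a double bond, S1 through a single bond, and a pentafluorophenyl ring, and the drawing fixes its configuration as a stereocentre. S1 carries S6 and C4. C4 is a methyl carbon with three hydrogens, and H4 is the one of these that takes part. The aryl ring has six carbons: one is bonded to S6, and the other five each carry a fluorine. O5 has no hydrogen in the reactant.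

The reacting atoms are C4, H4, O5, S6 and S1, and at the saddle point they form a ring of five atoms.

Two molecules come out of the one. C4-S1 rises to a double bond, and C4 now bears two hydrogens as a methylene end on S1, in a small thiocarbonyl compound. S6-O5 drops to a single bond: O5 now bears the former H4 as a hydroxyl group, and S6, no longer a stereocentre, bears O5 and the aryl ring, which makes the second product a sulfenic acid.

Both barriers count from the reactant at its lowest located minimum, at B3LYP-D3(BJ)/def2-SVP, with geometries and harmonic frequencies of that level, as an ideal gas at 298.15 K and 1 atm; in this class one molecule passes through the saddle point. From electronic to Gibbs free energy a barrier adds three changes: zero-point energy, thermal enthalpy, and entropy times minus the temperature. The electronic barrier of this step, 16.0 kcal/mol, becomes 13.3 kcal/mol in free energy: the correction amounts to -2.7 kcal/mol. Counted over 32 of the class's steps, the correction has a median of -3.3 kcal/mol; the middle four fifths reach from -3.8 kcal/mol to -2.8 kcal/mol; the step told here lies over that range. For a further step of the class: its electronic barrier less 3.3 kcal/mol, margin 0.5 kcal/mol: enough in at least four of five counted steps. Here: 16.0 kcal/mol less 3.3 kcal/mol leaves 12.7 kcal/mol, against 13.3 kcal/mol computed: 0.6 kcal/mol apart, outside the margin. Oxidised sulfur needs a larger basis than def2-SVP. B3LYP-D3(BJ)/def2-SVP puts this step's electronic barrier too low: on the same geometries ωB97M-V/def2-TZVP gives 26.4 kcal/mol.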